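Which bonds have to be made and broken in `CC(C)C/[C:6]([CH2:7]C(C)C)=[O+:8]/[O-:1]>>CC(C)C/[C:6](=[CH:7]\C(C)C)[O:8][OH:1]`?

The bond to make is H7-O1, and the bond to break is H7-C7. The step drawn here, read from left to right, is a 1,4-shift of a hydrogen from the syn alkyl group of a carbonyl oxide to its end oxygen.

Take the left side. The reactant `CC(C)C[C:6]([CH2:7]C(C)C)=[O+:8][O-:1]` is the carbonyl oxide: C6 carries two isobutyl groups and is double-bonded to O8. O8 bears a formal positive charge and is joined to O1, which bears a formal negative charge. C7 is the methylene carbon of one of the two isobutyl groups, bonded to C6, H7, a further hydrogen and the central carbon of an isopropyl group.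

Now the right side. The product `CC(C)/[CH:7]=[C:6](\CC(C)C)[O:8][OH:1]` is a hydroperoxide with a carbon-carbon double bond. H7 passes from C7 to O1, and the two atoms it links are connected through C6 and O8 in the chain C7, C6, O8, O1. C7-C6 rises to a double bond, and C6-O8 drops to a single bond. The formal charges on O8 and O1 are gone as drawn. C6 is now an alkene carbon bearing O8 and the remaining isobutyl group, and C7, its alkene partner, bears one hydrogen and the isopropyl group.

All energies are electronic energies in the gas phase; a reaction energy is the difference between the reactant and the product, each at its lowest located minimum; the two levels differ in how the energy is computed, not in the structures: the geometries are those of B3LYP-D3(BJ)/def2-SVP. For this step the calculation gives a reaction energy of -18.7 kcal/mol at M06-2X/def2-TZVP and of -17.3 kcal/mol at ωB97M-V/def2-TZVP: a shift of +1.4 kcal/mol. Over 62 counted steps of this class, the shift has a median of +1.7 kcal/mol, eight of ten from +1.3 kcal/mol to +2.2 kcal/mol; this step, one of those counted, lies inside that span. For a further step of this class, the estimate of the reaction energy at ωB97M-V/def2-TZVP is the value at M06-2X/def2-TZVP plus 1.7 kcal/mol, usually to within 0.5 kcal/mol, that span's farthest reach from its median; the margin tells how well the one level can stand in for the other in this class, not how accurate either is. Applied to this step, the rule turns -18.7 kcal/mol into -17.0 kcal/mol (plus 1.7 kcal/mol); the value computed at ωB97M-V/def2-TZVP is -17.3 kcal/mol, a gap of 0.3 kcal/mol, inside the margin.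

How often such an estimate holds was counted on some computed cases of the class; for further cases it may hold less often.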